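`C1C(CCN(C(=O)O[CH2:2][C@H:8]2[CH2:7][O:5][CH2:6][C@H:1]([N:3]2S(=O)(=O)c2ccc(Cl)cc2)[C:4]2(C)CC2)C1)CO`

Start with what hangs off the moving ring. C1 carries C4, a cyclopropane carbon that also holds a methyl group. N3 carries a sulfonyl group bearing a chlorophenyl ring, with the chlorine opposite the sulfur. C8 carries C2, a methylene whose oxygen leads into a carbamate, and that carbamate ends in a piperidine with a hydroxymethyl arm on its far side.

Here is the full molecule: `C1C(CCN(C(=O)O[CH2:2][C@H:8]2[CH2:7][O:5][CH2:6][C@H:1]([N:3]2S(=O)(=O)c2ccc(Cl)cc2)[C:4]2(C)CC2)C1)CO`.

The step is a morpholine ring leaving its chair. The moving atoms are C1-C6-O5-C7-C8-N3, with O5 between the ring methylenes C6 and C7, and N3 between the substituted carbons C1 and C8.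

The origin of energies and geometries is a neural network potential, OrbMol v2. The drawing leaves plenty open. How do C4 and C2 sit on the ring at the start? What shape does the ring take at each end of the step? Does N3 change its geometry while the ring moves underneath the sulfonyl group? Does the ring pucker deepen by the transition state, or only afterwards? And what does the whole motion cost in energy?

In the chair, C4 on C1 is equatorial and C2 on C8 is equatorial. The ring sets out as a chair and finishes as a boat-like form. The total pucker of the ring is 0.59 Å in the chair, 0.60 Å at the saddle and 0.76 Å in the boat-like form. In the chair the angle sum at N3 is about 345°, at the saddle point 344°, in the boat-like form about 345°.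

Now the energies.

Energies are gas-phase electronic energy, counted from the starting form.

The path runs through a saddle point 7.6 kcal/mol above the start.

One initial conformer stands behind the barrier.

The step ends 5.9 kcal/mol above its start. That leaves 1.7 kcal/mol for the reverse step.

The other chair lies beyond this step and was left out.

Note to self: every energy here comes from that single method, with the cyclopropane, sulfonyl and carbamate arms riding along on the ring.

The potential imitates ωB97M-V with def2-TZVPD.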